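`F[B-:1](F)([CH2:6][CH:3]=[CH2:5])[N+:2](C1OCCO1)=[CH2:9]>>F[B:1](F)[N:2](C1OCCO1)[CH2:9][CH2:5][CH:3]=[CH2:6]`

`CC(C)(C)[N+:2]([B-:1](F)(F)[CH2:6][CH:3]=[CH2:5])=[CH2:9]>>CC(C)(C)[N:2]([B:1](F)F)[CH2:9][CH2:5][CH:3]=[CH2:6]`

As drawn, from left to right, either reaction is a transfer of the allyl group from boron to the imine carbon within the adduct of an allylborane with an imine, over a ring of six, giving an aminoborane.

Single change between the two structures: the group on N2. In the 1,3-dioxolan-2-yl member, N2 carries a five-membered ring with two oxygens, attached through the carbon that sits between them. In the tert-butyl member, N2 carries a carbon with three methyl groups. The rest of the drawing is the same in both, so one description will do. B1 has a formal minus charge and holds two fluorines, N2 and an allyl chain: C6 bound to boron, C3 in the middle, C5 the terminal alkene carbon. N2 has a formal plus charge and a double bond to the methylene carbon C9. Bond changes as drawn: C5-C9 forms and C6-B1 breaks, C3-C6 rises to a double bond, C5-C3 drops to a single bond, and N2-C9 drops to a single bond. The six ring atoms, in order, are B1, N2, C9, C5, C3 and C6. Note for later: the varied group sits on N2, an atom that neither gains nor loses a partner, and N2 stands directly between C9 and B1, the atoms at which the new bond forms and the old one breaks. In each product, neutral N2 holds the varied group, a difluoroboryl group (B1) and C9, and the chain runs from C9 through C5 to a terminal double bond between C3 and C6.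

No structure is optimised anew for either level: the geometries are those of B3LYP-D3(BJ)/def2-SVP; both members' barriers are counted from the reactant at its lowest located minimum; which barrier is the lower is said only for gaps over 1.0 kcal/mol; electronic energy and the gas phase apply to every barrier here. Each member's transition state is a boat; the chair paths are not compared here.

For the 1,3-dioxolan-2-yl member the barrier at B3LYP-D3(BJ)/def2-SVP is 9.7 kcal/mol, for the tert-butyl member it is 13.9 kcal/mol; between the two lies a gap of 4.2 kcal/mol, the 1,3-dioxolan-2-yl member being the lower.

At B3LYP-D3(BJ)/def2-TZVP one finds a barrier of 11.5 kcal/mol for the 1,3-dioxolan-2-yl member and of 15.4 kcal/mol for the tert-butyl member, a gap of 3.9 kcal/mol with the 1,3-dioxolan-2-yl member as the lower.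

Going from B3LYP-D3(BJ)/def2-SVP to B3LYP-D3(BJ)/def2-TZVP, the barrier of the 1,3-dioxolan-2-yl member moves by +1.8 kcal/mol, that of the tert-butyl member by +1.5 kcal/mol; the tert-butyl member's barrier less the 1,3-dioxolan-2-yl member's makes a gap of +4.2 kcal/mol before the change and of +3.9 kcal/mol after, a move of 0.3 kcal/mol.

Among 101 counted pairs that 97 reactions of the class form, the same change of level moves a barrier by 1.5 kcal/mol in the median and a pair's gap by 0.3 kcal/mol, sizes without sign; eight of ten gaps move by 0.5 kcal/mol or less; where the gap is called at B3LYP-D3(BJ)/def2-SVP, in 71 pairs, the order holds at B3LYP-D3(BJ)/def2-TZVP in 66, turns in none and is too close to call in 5; this pair is among those counted.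

When a further pair of the class is taken up, the gap at B3LYP-D3(BJ)/def2-SVP carries over to B3LYP-D3(BJ)/def2-TZVP as it is, within 0.5 kcal/mol in eight cases of ten; a single barrier is another matter: its median move, 1.5 kcal/mol, is at least twice the gap's, 0.3 kcal/mol; what is counted is what the change of level does to a pair's gap, not the error of either level.

For this pair the gap's move is 0.3 kcal/mol: within the 0.5 kcal/mol that covers eight cases of ten; the order of the two holds, with the 1,3-dioxolan-2-yl member the lower at B3LYP-D3(BJ)/def2-SVP as at B3LYP-D3(BJ)/def2-TZVP.

How often such an estimate holds was counted on some computed cases of the class; for further cases it may hold less often.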